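Start with what you can read off `C[C:6](C)=[CH2:9].CN(N)[CH:3](C)[NH2:1]>>[H]/[N:1]=[C:3](\C)N(C)N.C[CH:6](C)[CH3:9]` as drawn: C3 carries a methyl group, the hydrogen H3, the amino nitrogen N1 and a second nitrogen that bears a methyl group and an amino group of its own, while C6 carries two methyl groups and C9 is a methylene end. This step is classed by the bonds that change in it: two carbon-hydrogen bonds form, a carbon-hydrogen bond breaks, a hydrogen-nitrogen bond breaks, a carbon-nitrogen single bond becomes a double bond and a carbon-carbon double bond becomes a single bond; the other members are steps that start from two molecules, taken from a public data set and computed anew, that share this pattern. In the steps of one class the same bonds change and the same ones share an atom; the members have at most 10 non-hydrogen atoms.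

What are the two molecules? On one side you have isobutene, `[CH2:9]=[C:6](C)C`, whose carbon-carbon double bond is C6-C9. On the other side you have `C[CH:3]([NH2:1])N(C)N`, in which the saturated carbon C3 has two nitrogens on it, and N1 holds H1 and one further hydrogen. Where do the hydrogens go? H3 leaves C3 and lands on C6: H3-C3 breaks and C6-H3 forms. H1 leaves N1 and lands on C9: H1-N1 breaks and C9-H1 forms. What happens between the heavy atoms? C3-N1 rises to a double bond, and C6-C9 drops to a single bond. How many atoms take part? At the saddle point the reacting atoms form a ring of six atoms: C3, H3, C6, C9, H1 and N1. What is new in the products? `[H]/[N:1]=[C:3](\C)N(C)N` has a new double bond between C3 and N1, with one hydrogen left on N1, and C3 now bears the methyl group and the substituted nitrogen. In `C[CH:6](C)[CH3:9]`, which is isobutane, C6 bears the former H3 and C9 has become a methyl group carrying the former H1.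

On geometries from B3LYP-D3(BJ)/def2-SVP throughout: electronic energies in the gas phase, with barriers from the separated molecules. Between M06-2X/def2-TZVP and ωB97M-V/def2-TZVP this step's barrier moves by +0.4 kcal/mol: from 43.1 kcal/mol to 43.5 kcal/mol. Its class, 62 steps computed alike, has a median of +0.6 kcal/mol for that change, with eight of ten from -0.1 kcal/mol to +1.1 kcal/mol: this step lies inside that span. The class's median move, +0.6 kcal/mol, is smaller than the allowance, so it is the allowance that counts; for a next step of this class computed alike, add the class's median to its barrier at M06-2X/def2-TZVP and allow 0.7 kcal/mol either way for the barrier at ωB97M-V/def2-TZVP: in the class itself that held for eight of ten or more of the steps. Left as it stands, this step's 43.1 kcal/mol at M06-2X/def2-TZVP lies 0.4 kcal/mol from its barrier at ωB97M-V/def2-TZVP; the class's median added gives a sum of 43.7 kcal/mol, 0.2 kcal/mol away: within the allowance. The 62 steps counted include this step.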